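`N[O:4][C:7](N)=O.C/[CH:1]=[N:3]\O`

Four reacting atoms, C1, N3, C7 and O4, form the ring at the saddle point of `N[O:4][C:7](N)=O.C/[CH:1]=[N:3]\O>>C[CH:1]([N:3](O)[C:7](N)=O)[O:4]N`. What can be read off the drawing alone? In `N[O:4][C:7](N)=O`, O4 bears an amino group and is bonded to C7, the carbon of the carbonyl group, which carries a second amino group. In `C/[CH:1]=[N:3]\O`, C1 carries a methyl group and a double bond to N3, and N3 carries a hydroxyl group. Two bonds form, N3-C7 and C1-O4. One bond breaks, C7-O4. C1-N3 drops to a single bond. In `C[CH:1]([O:4]N)[N:3](O)[C:7](N)=O`, C1 holds both O4 and N3, while N3 holds the hydroxyl group and C7.

A sceptic asks next what any barrier for this step stands on. The saddle point and the minima on both sides were optimised at B3LYP-D3(BJ)/def2-SVP, and every other level in this account is a single point on those geometries. Two questions are open. How high is the saddle point? And how far does that figure differ when the level is exchanged and the geometries stay as they are?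

What follows is electronic energy at B3LYP-D3(BJ)/def2-SVP in the gas phase wherever nothing else is named, with each barrier counted from the separated molecules. For this step the calculation finds a barrier in electronic energy above the separated molecules at B3LYP-D3(BJ)/def2-SVP in the gas phase that comes to 40.9 kcal/mol.

What has to be known now is the result of the first exchange. A single point on those geometries yields a barrier in electronic energy above the separated molecules at B3LYP/def2-SVP//B3LYP-D3(BJ)/def2-SVP in the gas phase that comes to 47.5 kcal/mol. How large is the shift? In electronic energy in the gas phase, the change from B3LYP-D3(BJ)/def2-SVP to B3LYP/def2-SVP//B3LYP-D3(BJ)/def2-SVP raises the barrier, counted from the separated molecules, by 6.6 kcal/mol.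

Two further exchanges remain, and each needs its own check. A single point on the same geometries returns a barrier in electronic energy above the separated molecules at M06-2X/def2-TZVP//B3LYP-D3(BJ)/def2-SVP in the gas phase that comes to 51.4 kcal/mol. Set against the geometry's own level, in electronic energy in the gas phase, the change from B3LYP-D3(BJ)/def2-SVP to M06-2X/def2-TZVP//B3LYP-D3(BJ)/def2-SVP raises the barrier, counted from the separated molecules, by 10.5 kcal/mol.

One check is left. The remaining single point on those geometries brings a barrier in electronic energy above the separated molecules at ωB97M-V/def2-TZVP//B3LYP-D3(BJ)/def2-SVP in the gas phase that comes to 49.0 kcal/mol. And the shift for this last level? In electronic energy in the gas phase, the change from B3LYP-D3(BJ)/def2-SVP to ωB97M-V/def2-TZVP//B3LYP-D3(BJ)/def2-SVP raises the barrier, counted from the separated molecules, by 8.2 kcal/mol.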